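`N#Cc1cccc([S@:7](=O)[O:1][CH2:3][CH:8]=[CH2:2])c1`

Bond C2-S7 to make, bond C3-O1 to break: that is what `N#Cc1cccc([S@:7](=O)[O:1][CH2:3][CH:8]=[CH2:2])c1>>N#Cc1cccc([S@@:7](=O)([CH2:2][CH:8]=[CH2:3])=[O:1])c1` asks for.

The step drawn here, read from left to right, is a [2,3] rearrangement of an allyl sulfinate to an allyl sulfone.

What is the molecule on the left? S7 carries three groups: a terminal oxygen drawn double, a benzene ring and O1. The ring bears a cyano group meta to S7. O1 is joined by a single bond to C3, a methylene carbon. C3 is bonded to C8, a methine carbon, and C8 is joined by a double bond to C2, a methylene end.

What is the molecule on the right? S7 carries four groups here: two oxygens, both drawn double, the benzene ring and C2. C2 is a methylene carbon attached to C8, and C3 is now the methylene end of the chain.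

How do the remaining bonds change? O1 ends up bonded to S7 alone, and O1-S7 rises to a double bond. Along the carbon chain, C2-C8 drops to a single bond and C8-C3 rises to a double bond.

Which end of the three-carbon chain holds the sulfur group? On the left the chain is attached through C3, by way of O1; on the right it is attached through C2, directly to S7.

The geometries come from B3LYP-D3(BJ)/def2-SVP and stay the same at both levels; the comparison is of electronic energies in the gas phase; by reaction energy is meant the difference between the reactant and the product, each at its lowest located minimum. For this step the calculation gives a reaction energy of 0.9 kcal/mol at B3LYP-D3(BJ)/def2-SVP and of -13.3 kcal/mol at ωB97M-V/def2-TZVP; that is a shift of -14.2 kcal/mol; the reaction energy's sign turns between the two levels. In this class, with 97 steps counted, the shift has its median at -14.6 kcal/mol; -15.5 kcal/mol to -13.5 kcal/mol holds eight of ten; this step is among those counted and lies inside that span. As to a further step of the class, take 14.6 kcal/mol off its reaction energy at B3LYP-D3(BJ)/def2-SVP to estimate the one at ωB97M-V/def2-TZVP, usually to within 1.1 kcal/mol, as far as that span reaches from the median; the margin tells how well the one level can stand in for the other in this class, not how accurate either is. Applied to this step, the rule turns 0.9 kcal/mol into -13.7 kcal/mol (less 14.6 kcal/mol), where ωB97M-V/def2-TZVP gives -13.3 kcal/mol, 0.4 kcal/mol away, inside the margin.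

How often such an estimate holds was counted on some computed cases of the class; for further cases it may hold less often.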